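Reading the scheme `CC/[CH:4]=[N+:2](/C)[CH2-:9].CO[C:5]#[CH:8]>>CC[C@H:4]1[N:2](C)[CH2:9][CH:8]=[C:5]1OC`, I start with the groups on the reacting atoms: C4 carries an ethyl group and one hydrogen, C9 is a methylene end with two hydrogens, and N2 between them carries a methyl group, while on the alkyne C5 carries a methoxy group and C8 carries one hydrogen. The step drawn here, read from left to right, is a 1,3-dipolar cycloaddition of an azomethine ylide to an alkyne. The left-hand molecule is the ylide, with C4 double-bonded to N2, a formal plus charge on N2 and a formal minus charge on C9. The right-hand molecule is methoxyacetylene, with a triple bond between C5 and C8. The product side holds one molecule, a five-membered ring with one nitrogen in it. C4-C5 is a new bond, and C9-C8 is a new bond; both are drawn as carbon-carbon single bonds. C4-N2 drops to a single bond. C5-C8 drops to a double bond, which makes the methoxy-bearing end of the ring an enol ether. The product carries no formal charges. C4 is drawn as a stereocentre, with hydrogen, the ethyl group, N2 and C5 around it. Reaction energies are differences between the separate, relaxed molecules of the two sides; the energies are electronic, in the gas phase; one set of geometries, optimised at B3LYP-D3(BJ)/def2-SVP, serves both levels. From M06-2X/def2-TZVP to ωB97M-V/def2-TZVP this step's reaction energy goes from -92.2 kcal/mol to -97.5 kcal/mol; that is a shift of -5.3 kcal/mol. Among the 482 steps counted for this class, the shift has its median at -5.5 kcal/mol; -6.7 kcal/mol to -4.3 kcal/mol holds eight of ten; among those counted, this step lies inside that span. On a further step of the class, its reaction energy at M06-2X/def2-TZVP less 5.5 kcal/mol stands for the one at ωB97M-V/def2-TZVP, give or take 1.2 kcal/mol (how far the span above reaches from its median); it is the shift's spread that the margin measures: how near either level comes to the true value is another matter. Worked on this step, -92.2 kcal/mol less 5.5 kcal/mol makes -97.7 kcal/mol; the value computed at ωB97M-V/def2-TZVP is -97.5 kcal/mol; the difference, 0.2 kcal/mol, is inside the margin.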